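Let us start with a drawing and read its labels one by one: `CCO[C:2](=[O:7])[CH2:6][OH:4]>>CCO[C@@H:2]([OH:7])[CH:6]=[O:4]`. That is the first reaction. What is the molecule on the left? It is an ethyl ester that carries a hydroxyl group on the carbon next to the ester group. C2 is the carbonyl carbon of the ester; it holds the ethoxy group, the doubly bonded oxygen O7 and the neighbouring carbon C6. C6 is a methylene carbon. H6 is one of its two hydrogens, and O4 is the oxygen of the hydroxyl group that C6 bears. H4 is the hydrogen on O4. Six named atoms, then: two carbons and two oxygens, which the drawing labels, and two hydrogens, named after the atoms they start on.

Now the other drawing: `C/[C:11](O)=[CH:5]/[CH:12]=[C:14](N)N>>C[C@@:11]1(O)[C:14](N)(N)[CH:12]=[CH:5]1`. This is the second reaction, and you find four labels, all on carbon. The molecule on the left is an open chain with two carbon-carbon double bonds and a single bond between them. C11 is one end of that chain of four; it bears a methyl group and a hydroxyl group and is doubly bonded to C5. C5 and C12 are the two inner carbons, each with one hydrogen, joined by a single bond. C14 is the other end, doubly bonded to C12, and it bears two amino groups.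

What changes in the first reaction? Follow the two hydrogens. H6 moves from C6 to C2: C6-H6 breaks, C2-H6 forms. H4 moves from O4 to O7: O4-H4 breaks, O7-H4 forms. That makes two bonds that form and two that break. The heavy atoms answer in kind: C6-O4 rises to a double bond, C2-O7 drops to a single bond. What is there at the end that was not there at the start? An aldehyde group, made of C6 and O4, and a hydroxyl group, O7 with the former H4, on a C2 that now has four single bonds: to the ethoxy oxygen, to O7, to H6 and to C6. The ester carbonyl group is gone, and C2 has become a stereocentre. The carbon skeleton is as it was. At the transition state the reacting atoms form a ring of six atoms.

What changes in the second reaction? The two ends of the chain meet: C14-C11 forms. It is the one bond that forms, and none breaks. The double bonds shift: C14-C12 drops to a single bond, C11-C5 drops to a single bond, and C12-C5 rises to a double bond. The product is a ring of four carbons with one double bond in it. C11 keeps its methyl and hydroxyl groups and C14 its two amino groups, and these two carbons, now neighbours, each have four single bonds. C11 has become a stereocentre. Each hydrogen stays on the atom that held it at the start. At the transition state the reacting atoms form a ring of four atoms.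

Put the two drawings side by side. Where are they alike? In each, a single molecule rearranges into an isomer, a double bond stands at the end between two atoms that a single bond joined at the start, at least one carbon with three neighbours ends with four, and the reacting atoms close a ring at the transition state. Where are they unlike? In the first reaction the chain stays open, oxygen atoms take part, and two hydrogens change their partners. In the second reaction a ring is made, the named atoms are all carbon, and nitrogen is present only in groups that look on. The rings at the two transition states differ in size too, six atoms against four. Of these points keep one in view: one or more of the bonds that form or break in the first reaction end at a hydrogen atom, in the second reaction none does; both start from one molecule and end as one.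

Next come the barriers, each in five kinds of energy. Two conventions come ahead of any number. Each barrier is counted from the minimum at the reactant end of the path; all stand at ωB97M-V/def2-TZVP on geometries from B3LYP-D3(BJ)/def2-SVP in the gas phase. The frequencies at B3LYP-D3(BJ)/def2-SVP give the zero-point and thermal terms; the temperature is 298.15 K. For the first reaction, in kcal/mol: 59.5 in electronic energy, 55.8 with zero-point energy, 55.3 as an enthalpy, 56.6 as a free energy (harmonic, 1 atm), 56.4 as a free energy (low modes after Grimme, 1 M). The barrier of the second reaction, kind by kind, in kcal/mol: 59.7 (electronic energy), 57.6 (with zero-point energy), 57.3 (enthalpy), 58.3 (free energy, harmonic, 1 atm), 58.0 (free energy, low modes after Grimme, 1 M).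

Take the steps in order. What does zero-point energy do? In the calculation, adding zero-point energy moves the first reaction's barrier by -3.7 kcal/mol and the second reaction's by -2.1 kcal/mol: the first reaction's step is the lower by 1.6 kcal/mol. And the step from enthalpy to free energy? Here the computed values say that going from enthalpy to free energy (harmonic, 1 atm) moves the first reaction's barrier by +1.3 kcal/mol and the second's by +1.0 kcal/mol: about the same step in both. Is the zero-point step of either reaction unusual among its own kind? Set against other computed reactions, the first reaction's zero-point step, -3.7 kcal/mol, lies between the first and the last tenth of the 2,900 computed reactions from one molecule with a hydrogen among the atoms whose bonds form or break: median -3.7 kcal/mol, first and last tenth -5.5 kcal/mol and -2.6 kcal/mol. For its part, the second reaction's zero-point step, -2.1 kcal/mol, lies between the first and the last tenth of the 4,051 computed reactions from one molecule with no hydrogen among the atoms whose bonds form or break: median -1.8 kcal/mol, first and last tenth -3.3 kcal/mol and -0.8 kcal/mol. What of the standard state? A move of the standard state from 1 atm to 1 M changes neither free-energy barrier: one species goes in and one saddle point comes out in each reaction. Where does the pair stand at the end of the walk? By the calculation, the two barriers, within 1.0 kcal/mol of each other in electronic energy, lie 1.6 kcal/mol apart in free energy (low modes after Grimme, 1 M), the second reaction's the higher. How common is this among such pairs? As in 81 of 100 pairs of this kind, the reaction with a hydrogen among the atoms whose bonds form or break has the lower zero-point step.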